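I start with the drawing: `[BH3-:7][NH3+:1].C/[N:2]=[CH:5]/c1cccc(C#N)c1>>[BH2:7][NH2:1].C[NH:2][CH2:5]c1cccc(C#N)c1`.

The forecaster pictured H7 moving from B7 to C5 and H1 moving from N1 to N2 in a single motion. As drawn, from left to right, this step is a transfer of two hydrogens from an amine borane to an imine. Partner A is `[BH3-:7][NH3+:1]`, which bears N1, H1, B7 and H7, and partner B is `C/[N:2]=[CH:5]/c1cccc(C#N)c1`, which bears N2 and C5.

I read the structures before anything else. B7 bears three hydrogens, H7 among them. N1 bears three hydrogens, H1 among them. B7 and N1 are joined, with a formal minus on boron and a formal plus on nitrogen. In partner B, C5 is double-bonded to N2. N2 carries a methyl group. C5 carries a benzene ring with a cyano group in the meta position. H1-N2 and H7-C5 form. H1-N1 and B7-H7 break. C5-N2 drops to a single bond. Partner A gives up one hydrogen from each end, and boron and nitrogen each keep two. The ring and the cyano group stand on no list of changes.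

Now the forecast, step by step. The forecaster reasoned that the cyano group would withdraw electron density and make C5 a better acceptor for H7. It expected a somewhat easier climb from that. The forecaster reasoned that the methyl group should raise the basicity of N2 a little. The forecaster judged B7-H7 to be weak and hydridic. It expected the motion of H7 to lead and the motion of H1 to lag. B7-H7 was expected to be clearly stretched at the transition state. The forecaster expected H1 to sit closer to N1 than to N2. The forecaster argued that a polar imine and a partner prearranged in the complex should give an easier climb than an alkene would. The forecaster concluded that the transition state would sit centrally overall.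

I write that down and move to the calculation. An energy scale comes next. Barriers are counted from the complex of the two partners; unless something else is named they are given in electronic energy, in the gas phase, at ωB97M-V/def2-TZVP//B3LYP-D3(BJ)/def2-SVP.

I take the height of the step. The calculation gives a barrier of 22.9 kcal/mol in electronic energy above the complex of the two partners at ωB97M-V/def2-TZVP//B3LYP-D3(BJ)/def2-SVP in the gas phase. The blind forecast of 24.0 kcal/mol for the barrier in electronic energy above the complex of the two partners at ωB97M-V/def2-TZVP//B3LYP-D3(BJ)/def2-SVP in the gas phase was 1.1 kcal/mol too high, which counts as a hit.

Now the balance between the two ends. The step comes with a reaction energy of -21.6 kcal/mol in electronic energy between the minima at the two ends of the path at ωB97M-V/def2-TZVP//B3LYP-D3(BJ)/def2-SVP in the gas phase.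

I turn to the atoms in motion, beginning with H1. The optimised structure has an H1-N2 distance of 1.29 Å at the transition state. The forecast of 1.55 Å for H1-N2 was 0.26 Å too long. That bond settles at an H1-N2 distance of 1.02 Å at the product end of the path. On the other side of the same hydrogen I note an H1-N1 distance of 1.29 Å at the transition state and an H1-N1 distance of 1.04 Å at the reactant end of the path.

Then H7 and its old neighbour. The computed geometry has a B7-H7 distance of 1.34 Å at the transition state. The forecast of 1.40 Å for B7-H7 was 0.06 Å too long, which counts as a hit. That same bond stands at a B7-H7 distance of 1.23 Å at the reactant end of the path. For the carbon end I note an H7-C5 distance of 1.61 Å at the transition state and an H7-C5 distance of 1.11 Å at the product end of the path.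

Now I want a measure of progress. The charges are IAO charges and the bond orders are of Wiberg's kind, in the IAO basis, at B3LYP-D3(BJ)/def2-SVP.

The two bonds on H1 come next. I read H1-N2 with a bond order of 0.45 at the transition state and H1-N1 with a bond order of 0.46. H1-N1 and H1-N2 are about equally far along at the transition state. On H7 the computed values are H7-C5 with a bond order of 0.28 at the transition state and B7-H7 with a bond order of 0.63. The forecast that H7 would lead and H1 would lag does not hold: by these bond orders H1 is further along. The two heavy-atom bonds show C5-N2 with a bond order of 1.46 and B7-N1 with a bond order of 0.94.

Now the frontier orbitals. The gap from the HOMO of partner B to the LUMO of partner A at B3LYP-D3(BJ)/def2-SVP, 7.4 eV, is larger than the gap from the HOMO of partner A to the LUMO of partner B at B3LYP-D3(BJ)/def2-SVP, 5.5 eV. Charge moves as well: partner A has given up 0.03 e of charge at the transition state, and partner B has taken up 0.03 e of charge at the transition state.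

I ask how the path is built. Along the path the bonds change in one stage. Alongside that stands a synchronicity of 0.90 at the transition state.

One question remains: the position of the saddle point on the path. On average the four forming and breaking bonds stand at 39% of their change in bond order at the transition state. The blind forecast that the transition state would be central does not hold: the transition state is early.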